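Start with the drawing, and read off what sits on each reacting atom. Here is the 3-furyl member: `COC[N:1]=[N+:6]=[N-:9].C[C:4]#[C:2]c1ccoc1>>COC[n:1]1[n:6][n:9][c:2](-c2ccoc2)[c:4]1C`. And here is the oxazol-2-yl member: `COC[N:1]=[N+:6]=[N-:9].C[C:4]#[C:2]c1ncco1>>COC[n:1]1[n:6][n:9][c:2](-c2ncco2)[c:4]1C`. What do you see on the azide? N1 carries a methoxymethyl group in both, and N9 is the bare end. What about the triple bond? C4 carries a methyl group in both, and C2 carries a ring. That ring is the one change between the two reactions. Two bonds form, N1-C4 and N9-C2, and a triazole ring of five atoms closes. The change sits directly on C2, an atom that takes on a new bond.

Which ring atom touches C2? In the 3-furyl member it is a ring carbon with a carbon on either side, and the ring oxygen is one atom removed. In the oxazol-2-yl member it is the ring carbon between ring oxygen and ring nitrogen.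

What would you expect from the structures alone? The forecaster reasoned that the furan oxygen would feed electron density into the triple bond and make it less receptive to the nucleophilic end of the azide. It thought that the imine-like carbon of the oxazole would pull electron density out of the triple bond. The forecaster argued that the filled orbital of the azide meeting the empty orbital of the alkyne would control the reaction. The forecaster concluded that the oxazol-2-yl member should have the lower barrier. It also guessed a size for the gap.

Unless something else is named, an energy here is an electronic energy at ωB97M-V/def2-TZVP on geometries from B3LYP-D3(BJ)/def2-SVP in the gas phase and a barrier is counted from the complex of the two partners. The blind forecast that the oxazol-2-yl member would have the lower barrier holds: the barrier in electronic energy above the complex of the two partners at ωB97M-V/def2-TZVP//B3LYP-D3(BJ)/def2-SVP in the gas phase for the 3-furyl member, 26.0 kcal/mol, is higher than that for the oxazol-2-yl member, 24.5 kcal/mol. On the size of the gap, the blind forecast of 1.5 kcal/mol for the gap by which the oxazol-2-yl member would lie below the other, both barriers taken in electronic energy above the complex of the two partners at ωB97M-V/def2-TZVP//B3LYP-D3(BJ)/def2-SVP in the gas phase, came out exactly right, which counts as a hit. Member against member, the calculation has it that the barrier in electronic energy above the complex of the two partners at ωB97M-V/def2-TZVP//B3LYP-D3(BJ)/def2-SVP in the gas phase of the oxazol-2-yl member lies 1.5 kcal/mol below that of the 3-furyl member.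

Now go to each member's transition state. The ring sits on C2. The next bond to ask about is N9-C2. How long is it? N9-C2 at the transition state of the oxazol-2-yl member, 2.23 Å, is longer than that bond at the transition state of the 3-furyl member, 2.19 Å. And what of N1-C4, on the carbon with the methyl group? N1-C4 at the transition state of the 3-furyl member, 2.22 Å, and N9-C2, 2.19 Å, are about the same. The oxazol-2-yl member shows N1-C4 at 2.20 Å and N9-C2 at 2.23 Å at the transition state of the oxazol-2-yl member.

How far has each bond come? By bond order is meant the Wiberg bond order in the IAO basis, at B3LYP-D3(BJ)/def2-SVP. Set side by side, the two members are about the same in the N1-C4 distance, the share of its change in bond order that N1-C4 has made and the share of its change in bond order that N9-C2 has made, all at the transition state. And inside each member? At the transition state of the 3-furyl member, N9-C2 and N1-C4 are about equally far along. Likewise, at the transition state of the oxazol-2-yl member, N1-C4 and N9-C2 are about equally far along.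

Where on the path does the saddle point stand? The transition state is early in both members. And where does the step end? The reaction energy in electronic energy between the minima at the two ends of the path at ωB97M-V/def2-TZVP//B3LYP-D3(BJ)/def2-SVP in the gas phase for the oxazol-2-yl member, -70.1 kcal/mol, is lower than that for the 3-furyl member, -65.1 kcal/mol.

One last pair of numbers remains for you to compare with the barriers above. The calculation also offers a barrier for the 3-furyl member of 22.7 kcal/mol in electronic energy above the complex of the two partners at B3LYP-D3(BJ)/def2-SVP in the gas phase. Beside it stands a barrier for the oxazol-2-yl member of 21.1 kcal/mol in electronic energy above the complex of the two partners at B3LYP-D3(BJ)/def2-SVP in the gas phase.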